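A methylsulfinyl group and a phenyl group sit on the same carbon of a cyclopentane ring in the reactant of this step: `C[S@:4](=[O:8])[C@@:9]1(c2ccccc2)CCC[CH2:7]1>>C[S:4][OH:8].c1ccc([C:9]2=[CH:7]CCC2)cc1`. As drawn, from left to right, this step is a sulfoxide syn elimination. The reactant `C[S@](=O)C1(c2ccccc2)CCCC1` is one molecule, a sulfoxide. Its sulfur, S4, is joined to the ring carbon C9 and carries the oxygen O8 through a drawn double bond. C9 is a quaternary carbon and bears the phenyl group. Its ring neighbour C7 is a methylene carbon, and one of the two hydrogens on C7 is named H7. Read along the chain O8, S4, C9, C7, H7, the two ends of that chain are the atoms that become bonded. The product side holds two molecules. One is `C[S:4][OH:8]`, methanesulfenic acid, in which S4 is joined to O8 and O8 carries the former H7. The other is `[CH:7]1=[C:9](c2ccccc2)CCC1`, a phenylcyclopentene with the phenyl group on the alkene carbon C9. The new bond is H7-O8. The bonds that are gone are H7-C7 and C9-S4, and they stand on adjacent ring carbons. C7-C9 rises to a double bond. The sulfur-oxygen bond is drawn double in the reactant and single in the sulfenic acid. S4 is drawn as a stereocentre in the reactant, and neither product has a stereocentre. The two reaction energies told here are taken between the separate, relaxed molecules of the two sides, as the product side's energy less the reactant side's; the class is one in which one molecule becomes two; geometries, harmonic frequencies and energies are all computed at B3LYP-D3(BJ)/def2-SVP in the gas phase. This step's reaction energy is 9.4 kcal/mol in electronic energy and 6.8 kcal/mol with zero-point energy: a correction of -2.6 kcal/mol. Zero-point energy is what vibrations hold even at absolute zero; where one molecule splits, some of its vibrations turn into translation and rotation of the two parts, which takes from the product side's zero-point energy. Class aside, over 8,144 computed steps in which one molecule becomes two, none larger than 24 non-hydrogen atoms, the median of the corrections is -3.8 kcal/mol and four in five fall between -5.0 kcal/mol and -2.4 kcal/mol; without a class to go by, the estimate is the electronic reaction energy less 3.8 kcal/mol, give or take 1.4 kcal/mol. In this class by itself 93 steps are counted: a median correction of -2.9 kcal/mol, with four in five from -3.2 kcal/mol to -2.5 kcal/mol; this step lies inside that range. Knowing the class sharpens the estimate: take 2.9 kcal/mol off the electronic reaction energy of a further step to reach the one with zero-point energy, margin 0.4 kcal/mol (how far that range reaches from its median); such a margin covers the correction alone and says nothing of how accurate either reaction energy is. For this step the count of molecules alone leads to 5.6 kcal/mol, the calculation to 6.8 kcal/mol: a gap of 1.2 kcal/mol, inside the count's margin of 1.4 kcal/mol. By the class's rule the estimate is 9.4 kcal/mol less 2.9 kcal/mol, or 6.5 kcal/mol: a gap of 0.3 kcal/mol to the computed 6.8 kcal/mol, inside that rule's margin of 0.4 kcal/mol; here the class's rule comes nearer.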